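What did the forecaster see first? The step `C[N:3]=[C:7]=NC(F)(F)F.C[C:2](=[O:8])[OH:4]>>C[NH:3]/[C:7](=N/C(F)(F)F)[O:8][C:2](C)=[O:4]`. The step drawn here, read from left to right, is an addition of a carboxylic acid to a carbodiimide over a ring of six, giving the O-acylisourea. In the terms used from now on, partner A is `C[N:3]=[C:7]=NC(F)(F)F`, which bears N3 and C7, and partner B is `C[C:2](=[O:8])[OH:4]`, which bears H4, C2, O4 and O8.

The forecaster thought that two motions would run together through one cyclic arrangement. It reasoned that O8 would attack C7 while H4 passed from O4 to N3. The forecaster judged the acid to be a good proton donor. It expected the cyclic geometry to let the proton move easily. The forecaster argued that the trifluoromethyl group would drain electron density from the carbodiimide and make C7 easier for O8 to approach. On both counts the climb from the complex should be easy, and the forecaster committed to a figure for it.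

For the top of the path, the forecaster reasoned that carbon-oxygen bond formation would be the more demanding motion. It assumed that growing negative charge on N3 would assist the proton transfer. The proton should then be caught in flight, somewhat nearer O4 than N3, and the forecaster inferred a length for each of its two bonds. It expected the bond orders to be exchanged to a like degree, which would make the transition state central.

What has to be known first? Whether anything stops on the way. The path runs in one stage.

The next question is how high the climb is and where the path ends. A height needs stated terms, and here unless something else is named, an energy here is an electronic energy at ωB97X-D/def2-SVP on geometries from B3LYP-D3(BJ)/def2-SVP in the gas phase, and a barrier is counted from the complex of the two partners. The path closes with a -19.1 kcal/mol reaction energy in electronic energy between the minima at the two ends of the path at ωB97X-D/def2-SVP//B3LYP-D3(BJ)/def2-SVP in the gas phase. For the climb itself, the calculation gives a barrier of 13.9 kcal/mol in electronic energy above the complex of the two partners at ωB97X-D/def2-SVP//B3LYP-D3(BJ)/def2-SVP in the gas phase. The blind forecast of 11.0 kcal/mol for the barrier in electronic energy above the complex of the two partners at ωB97X-D/def2-SVP//B3LYP-D3(BJ)/def2-SVP in the gas phase was 2.9 kcal/mol too low.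

Where, then, does the proton stand at the top? The acid starts with O4-H4 measuring 0.99 Å at the reactant end of the path, and next comes O4-H4 measuring 1.10 Å at the transition state. The forecast of 1.14 Å for O4-H4 was 0.04 Å too long, which counts as a hit.

What of the nitrogen that receives it? The product carries N3-H4 measuring 1.02 Å at the product end of the path, and beside it stands N3-H4 measuring 1.43 Å at the transition state. The forecast of 1.32 Å for N3-H4 was 0.11 Å too short.

The bond at carbon still needs asking about. The optimised structure has C7-O8 measuring 1.85 Å, and the product has C7-O8 measuring 1.39 Å at the product end of the path.

Bonds of different kinds need a common scale before their progress can be compared. On that scale, charges are IAO charges and bond orders are Wiberg bond orders in the IAO basis, at B3LYP-D3(BJ)/def2-SVP. The three bonds that form or break show an N3-H4 bond order of 0.32 at the transition state, a C7-O8 bond order of 0.40 and an O4-H4 bond order of 0.54.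

How much charge has crossed between the molecules by then? The answer comes from both sides: partner A has taken up 0.09 e of charge at the transition state, and partner B has given up 0.09 e of charge at the transition state.

One question remains: how far has the whole exchange come? N3-H4 stands at 32% of its change in bond order at the transition state; C7-O8 stands at 41% of its change in bond order; O4-H4 stands at 31% of its change in bond order. On average the three forming and breaking bonds stand at 35% of their change in bond order. The blind forecast that the transition state would be central does not hold: this is an early transition state.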